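Which bonds change between which labelled atoms in the step `CC(C)(c1ccc(F)cc1)[C:5]#[CH:8].Cl[B:6](Cl)[Cl:1]>>CC(C)(c1ccc(F)cc1)/[C:5](=[CH:8]/[Cl:1])[B:6](Cl)Cl`, and what barrier belongs to it?

The bonds to be made are C5-B6 and C8-Cl1, and the bond to be broken is B6-Cl1. The step drawn here, read from left to right, is a haloboration of an alkyne, boron and the halogen adding to one side over four centres.

The alkyne `CC(C)(c1ccc(F)cc1)[C:5]#[CH:8]` carries its triple bond between C5 and C8. C8 is the terminal carbon and bears one hydrogen. C5 is the internal carbon and is bonded to a quaternary carbon, which holds two methyl groups and a benzene ring with a fluorine atom para to that attachment. The other molecule is boron trichloride, `Cl[B:6](Cl)[Cl:1]`, in which B6 bears three chlorine atoms, one of them the labelled Cl1. Neither molecule carries a formal charge. C5, the carbon next to the quaternary centre, is the one that takes boron, and C8 is the one that takes chlorine. C5-C8 drops to a double bond. In the product `CC(C)(c1ccc(F)cc1)/[C:5](=[CH:8]/[Cl:1])[B:6](Cl)Cl`, C5 bears the quaternary carbon and a boron atom with two chlorine atoms on it, C8 bears Cl1 and its hydrogen, and B6 and Cl1 stand cis across the new double bond.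

One level throughout, B3LYP-D3(BJ)/def2-SVP, geometries and harmonic frequencies included; 298.15 K, ideal gases at 1 atm each; in this class two molecules meet at the saddle point; each barrier is taken from the separated molecules. To reach a free energy of activation the electronic barrier is corrected for zero-point energy, for thermal enthalpy and, through minus the temperature times its change, for entropy. This step's barrier is 14.1 kcal/mol in electronic energy and 27.2 kcal/mol in free energy: a correction of +13.1 kcal/mol. Two molecules become one unit at the saddle point, so free motion turns into vibration: the entropy term alone comes to +13.0 kcal/mol. With 87 of the class's steps counted the median correction is +12.6 kcal/mol; four in five range from +11.2 kcal/mol to +13.9 kcal/mol; the step told here lies inside that range. With only the electronic barrier of a further step in hand: add 12.6 kcal/mol, keep 1.4 kcal/mol as margin; at least four of five counted steps lay inside. The rule's answer for this step is 26.7 kcal/mol, the calculated barrier 27.2 kcal/mol; they part by 0.5 kcal/mol: inside the margin.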